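How does this open chain close to a ring, and how high is the barrier on the way?

Good question; let us start at the reactant end of the path, with the step as drawn: `O=[C:7]=[CH:3]/[CH:9]=[CH:8]\[CH:5]=[CH:4]/OC(F)(F)F>>O=[C:7]1[CH:3]=[CH:9][CH:8]=[CH:5][C@@H:4]1OC(F)(F)F`. The step drawn here, read from left to right, is a six-electron ring closure of a dienylketene to a cyclohexa-2,4-dienone.

Take the reactant `O=[C:7]=[CH:3]/[CH:9]=[CH:8]\[CH:5]=[CH:4]/OC(F)(F)F` atom by atom. It is an open chain, with C7, C3, C9, C8, C5 and C4 in a row. C7 stands at one end: it carries the ketene oxygen and a double bond to C3. From C3 a single bond runs to C9, C9 has a double bond to C8, a single bond joins C8 to C5, and C5 has a double bond to C4. C4, at the other end, carries one hydrogen and the oxygen of the trifluoromethoxy group.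

Now look at the product `O=C1C=CC=C[C@@H]1OC(F)(F)F`. It holds a six-membered ring.

Lay the two drawings side by side and you find one new bond: C7-C4 forms, and it joins the two ends of the chain. The other changes are a shift of double bonds along the chain. C3-C9 rises to a double bond, and C8-C5 rises to a double bond. C7-C3 drops to a single bond, C9-C8 drops to a single bond, and C5-C4 drops to a single bond.

So the drawings tell us which bonds change. They leave open where the transition state lies, how high the barrier is, and how far the bond change has come at that point. We need two conventions for those answers. Unless something else is named, an energy here is an electronic energy at B3LYP-D3(BJ)/def2-SVP in the gas phase, and a barrier is counted from the minimum at the reactant end of the path. Also, the bond orders are of Wiberg's kind, in the IAO basis.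

In the calculation, the pair to watch is C7 and C4: 3% into the stretch of the path in which the bonds change, the electronic energy at B3LYP-D3(BJ)/def2-SVP in the gas phase stands at 8.9 kcal/mol above the minimum at the reactant end of the path; C7-C4 is 2.51 Å long (bond order 0.07).

Where does the transition state lie? The transition state comes at 43% of the stretch of the path in which the bonds change.

How high is the barrier? The calculation finds a barrier in electronic energy above the minimum at the reactant end of the path at B3LYP-D3(BJ)/def2-SVP in the gas phase that comes to 18.2 kcal/mol. Beside it stands a barrier in electronic energy above the minimum at the reactant end of the path at ωB97M-V/def2-TZVP//B3LYP-D3(BJ)/def2-SVP in the gas phase that comes to 21.8 kcal/mol.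

How far has the bond change come at the transition state? Judged by how far the bond change has come at the transition state, 37% (under 40% early, over 60% late), the transition state is early; the per cent of the stretch says where it lies on the way, which is another measure. Along the path the bonds change in one stage.

Where on the way does the new bond reach its midpoint? C7-C4 is half changed at 52% of the stretch of the path in which the bonds change.

On the computed path, return to C7-C4: 97% into the stretch of the path in which the bonds change, the electronic energy at B3LYP-D3(BJ)/def2-SVP in the gas phase stands at 7.2 kcal/mol below the minimum at the reactant end of the path; C7-C4 is 1.66 Å long (bond order 0.86). The point at 97% of that stretch is not the path's end: its energy stands 14.0 kcal/mol above the minimum at the product end of the path. The step carries a -21.2 kcal/mol reaction energy in electronic energy between the minima at the two ends of the path at B3LYP-D3(BJ)/def2-SVP in the gas phase.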